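We begin with what sits on the reacting atoms, and we put the reactant on the board: `C/[CH:2]=[CH:6]/[CH2:4][O:8]/[CH:5]=[CH:3]\c1cccc(Cl)c1`. C2 carries a methyl group and is doubly bonded to C6. C4 is a methylene carbon joined to C6 and to O8. O8 is also joined to C5, and C5 is doubly bonded to C3, which carries a meta-chlorophenyl ring.

Now the whole step: `C/[CH:2]=[CH:6]/[CH2:4][O:8]/[CH:5]=[CH:3]\c1cccc(Cl)c1>>C[C@H:2]([CH:6]=[CH2:4])[C@@H:3](c1cccc(Cl)c1)[CH:5]=[O:8]`. Reading across the arrow, we see that C3-C2 forms and O8-C4 breaks. C5-O8 rises to a double bond and C4-C6 rises to a double bond, while C3-C5 drops to a single bond and C6-C2 drops to a single bond. On the right of the arrow, C5 and O8 make up an aldehyde group, and C4 and C6 make up a terminal vinyl group.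

As drawn, from left to right, this step is a Claisen-type [3,3]-sigmatropic rearrangement of an allyl vinyl or allyl aryl ether, sulfide or amine.

The forecaster reasoned that O8-C4 would lag because breaking it would cost more. The forecaster expected the aryl group on C3 to reinforce that bias, with C3-C2 changing first. The forecaster argued that forming the carbonyl would pull the transition state before the midpoint. The path should run in a single smooth stage, with no intermediate along the way. The forecaster reasoned that the aryl group would slightly lower the barrier and that forming the carbonyl would lower it as well. The forecaster guessed a definite figure for that barrier in electronic energy.

Let us turn to the calculation. Here the level is B3LYP-D3(BJ)/def2-SVP in the gas phase, energies are told in electronic energy and a barrier is measured from the minimum at the reactant end of the path, save where something else is named. The charges are IAO charges and the bond orders are of Wiberg's kind, in the IAO basis. In the calculation the reacting atoms form a ring of six atoms at the transition state, in a chair.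

We keep our eyes on C3-C2 and O8-C4: once 23% of the stretch of the path in which the bonds change lies behind, the electronic energy at B3LYP-D3(BJ)/def2-SVP in the gas phase has come to 20.7 kcal/mol above the minimum at the reactant end of the path; C3-C2 measures 2.67 Å (bond order 0.11), O8-C4 measures 1.83 Å (0.57).

Where does the transition state lie? The transition state comes at 40% of the stretch of the path in which the bonds change. The blind forecast that the transition state would be early does not hold: judged by how far the bond changes have come at the transition state, 45% on average (under 40% early, over 60% late), the transition state is central; the per cent of the stretch says where it lies on the way, which is another measure.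

How high is the climb? The calculation gives a barrier that comes to 30.1 kcal/mol above the minimum at the reactant end of the path, in electronic energy at ωB97M-V/def2-TZVP//B3LYP-D3(BJ)/def2-SVP in the gas phase. Beside it stands a barrier that comes to 23.5 kcal/mol above the minimum at the reactant end of the path, in electronic energy at B3LYP-D3(BJ)/def2-SVP in the gas phase. The blind forecast of 27.0 kcal/mol for the barrier in electronic energy above the minimum at the reactant end of the path at B3LYP-D3(BJ)/def2-SVP in the gas phase turned out 3.5 kcal/mol too high.

Which bond moves sooner, C3-C2 or O8-C4? The blind forecast that C3-C2 would change before O8-C4 along the path does not hold: along the path C3-C2 lags behind O8-C4. O8-C4 has made half of its change by 30% of the stretch of the path in which the bonds change, and C3-C2 has made half of its change by 63% of that stretch. As for the form of the path, the blind forecast that the path would run in one stage holds: along the path the bonds change in one stage.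

Again we look at C3-C2 and O8-C4: once 73% of the stretch of the path in which the bonds change lies behind, the electronic energy at B3LYP-D3(BJ)/def2-SVP in the gas phase has come to 14.9 kcal/mol above the minimum at the reactant end of the path; C3-C2 measures 2.08 Å (bond order 0.59), O8-C4 measures 2.42 Å (0.08).

From the point at 73% of that stretch the energy has 23.8 kcal/mol yet to fall to the minimum at the product end of the path. The step has a -8.9 kcal/mol reaction energy between the minima at the two ends of the path, in electronic energy at B3LYP-D3(BJ)/def2-SVP in the gas phase.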